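Seeing `C/[N:4]=[N+:6](\C)[N-:5]c1ccccc1.C[C:7]#[CH:1]>>C[N:4]1[N:6](C)[N:5](c2ccccc2)[CH:1]=[C:7]1C`, the forecaster thought of the nitrogen chain and of what its two ends would do. As drawn, from left to right, this step is a 1,3-dipolar cycloaddition of an azimine to an alkyne. Partner A is `C/[N:4]=[N+:6](\C)[N-:5]c1ccccc1`, which bears N4, N5 and N6, and partner B is `[CH:1]#[C:7]C`, which bears C1 and C7. What can a reader check in the drawing alone? N4 carries a methyl group and a double bond to N6; N6 carries a methyl group and a formal positive charge; N5 carries a phenyl group and a formal negative charge. C1 is the end of the triple bond that carries hydrogen, and C7 is the end that carries a methyl group. N4-C7 and N5-C1 form in this step, N4-N6 drops to a single bond, and C7-C1 ends as a double bond. The ring of the product holds five atoms: N4, N6, N5, C1 and C7.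

Three things then need an answer. How high is the climb, how long are the two new bonds at the transition state, and what does that transition state look like? What reasoning stands behind each answer, before any figure enters?

On the climb, the forecaster reasoned that partner B had no activating group, so the orbital match would be modest. It argued that a barrier counted from the complex would have part of the entropic penalty already paid. On the lengths, the forecaster assumed that N5 would be the most nucleophilic end, although the phenyl group should temper it. C1 would be the open terminal carbon, and N5-C1 should be the shorter forming bond. The forecaster reasoned that methyl groups on both N4 and C7 would hold N4-C7 back and leave it the longer bond. On the look of the saddle point, the forecaster expected the substantially exergonic step to push the transition state toward the reactants. It concluded that the height of the barrier would keep it near the middle, and that the transition state would be central.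

Each of these claims can now be tested, one at a time. The first thing to settle is how many stages lie between the partners and the ring. The path has a single stage.

What does the climb cost? What follows is free energy (low modes after Grimme, 1 M) at ωB97M-V/def2-TZVP on geometries from B3LYP-D3(BJ)/def2-SVP in the gas phase wherever nothing else is named, with each barrier counted from the complex of the two partners. A first look starts from the separated molecules, where the calculation has a 10.2 kcal/mol barrier in electronic energy above the separated molecules at B3LYP-D3(BJ)/def2-SVP in the gas phase. Who pays for that? Bending the partners costs energy, and their contact returns some of it. The electronic distortion energy of partner B at B3LYP-D3(BJ)/def2-SVP in the gas phase, 11.3 kcal/mol, is larger than that of partner A, 8.0 kcal/mol. The 8.0 kcal/mol of electronic energy to distort partner A, the 11.3 kcal/mol of electronic energy to distort partner B and the electronic interaction energy of -9.1 kcal/mol between them add up to the barrier of 10.2 kcal/mol in electronic energy above the separated molecules at B3LYP-D3(BJ)/def2-SVP in the gas phase. Which pair of frontier orbitals stands closer? The gap from the HOMO of partner A to the LUMO of partner B at B3LYP-D3(BJ)/def2-SVP, 6.7 eV, is larger than the gap from the HOMO of partner B to the LUMO of partner A at B3LYP-D3(BJ)/def2-SVP, 5.8 eV.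

The height that the question asked for is still open. The calculation arrives at a 24.6 kcal/mol barrier in free energy (low modes after Grimme, 1 M) above the complex of the two partners at ωB97M-V/def2-TZVP//B3LYP-D3(BJ)/def2-SVP in the gas phase. The blind forecast of 23.0 kcal/mol for the barrier in free energy (low modes after Grimme, 1 M) above the complex of the two partners at ωB97M-V/def2-TZVP//B3LYP-D3(BJ)/def2-SVP in the gas phase came out 1.6 kcal/mol too low, which counts as a hit. What lies at the other end of the path? Next comes a -46.1 kcal/mol reaction energy in free energy (low modes after Grimme, 1 M) between the minima at the two ends of the path at ωB97M-V/def2-TZVP//B3LYP-D3(BJ)/def2-SVP in the gas phase.

Now the geometry, one new bond at a time. The optimised saddle point has N4-C7 measuring 2.21 Å at the transition state. The forecast of 2.30 Å for N4-C7 came out 0.09 Å too long, which counts as a hit. The second new bond appears in the same structure, with N5-C1 measuring 2.12 Å. The forecast of 2.15 Å for N5-C1 came out 0.03 Å too long, which counts as a hit. Side by side, N4-C7 at the transition state, 2.21 Å, is longer than N5-C1, 2.12 Å. The yardstick for both comes from the ring, with N4-C7 measuring 1.41 Å at the product end of the path and N5-C1 measuring 1.44 Å.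

A length says where two atoms stand. Does it say how much bond exists? Charges are IAO charges and bond orders are Wiberg bond orders in the IAO basis, at B3LYP-D3(BJ)/def2-SVP. The bond order of N4-C7 at the transition state, 0.31, and that of N5-C1, 0.34, are about the same. And the bonds that the partners brought along? The same structure has a bond order of 2.47 for C7-C1 at the transition state, a bond order of 1.32 for N4-N6 and a bond order of 1.25 for N6-N5. How far has each new bond come on its way to the ring? N4-C7 stands at 29% of its change in bond order, and N5-C1 stands at 34% of its change in bond order. On average the two forming bonds stand at 31% of their change in bond order. The two bonds are also compared directly, in a synchronicity of 0.91 at the transition state. On the look of the transition state, the blind forecast that the transition state would be central does not hold: this is an early transition state.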